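Same in both reactions: the ketone `O=C1CCC1`, a four-membered ring carrying a carbonyl group, takes up two hydrogens from an amine-borane. One of them comes off boron, the other off nitrogen. With labels, the methoxymethyl member is drawn as `COC[NH2+:5][BH3-:7].C1C[C:8](=[O:6])C1>>COC[NH:5][BH2:7].C1C[CH:8]([OH:6])C1`, and the 4-chlorophenyl member as `Clc1ccc([NH2+:5][BH3-:7])cc1.C1C[C:8](=[O:6])C1>>Clc1ccc([NH:5][BH2:7])cc1.C1C[CH:8]([OH:6])C1`. The labels carry over. H7 moves from B7 to C8, and H5 moves from N5 to O6. H5-O6 and H7-C8 form; H5-N5 and B7-H7 break. In both amine-boranes N5 carries a formal plus and B7 a formal minus.

The one change is the group on N5: methoxymethyl in `[BH3-:7][NH2+:5]COC`, 4-chlorophenyl in `[BH3-:7][NH2+:5]c1ccc(Cl)cc1`. In the first, a methylene carbon links N5 to the ether oxygen. In the second, N5 stands on a carbon of a six-membered ring, with chlorine at the para position. The group therefore sits directly on a reacting atom, one that gives up a bond, as N5 holds H5 at the start and lets it go.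

Open questions: what does the swap do to the barrier, what happens bond by bond at the transition state, and where does the step end?

The setting, unless another is named: electronic energy, ωB97M-V/def2-TZVP//B3LYP-D3(BJ)/def2-SVP, the gas phase, with a barrier measured from the separated molecules. For this pair, going from the 4-chlorophenyl member to the methoxymethyl member raises the barrier in electronic energy above the separated molecules at ωB97M-V/def2-TZVP//B3LYP-D3(BJ)/def2-SVP in the gas phase by 2.5 kcal/mol, from 6.1 kcal/mol to 8.6 kcal/mol.

Now each transition state. Bond orders are Wiberg bond orders in the IAO basis, at B3LYP-D3(BJ)/def2-SVP. Start at N5, the atom carrying the group: how far have H5-N5 and H5-O6 come? At the transition state of the 4-chlorophenyl member, H5-O6 and H5-N5 are about equally far along, and H5-O6 and H5-N5 are about equally far along at the transition state of the methoxymethyl member.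

Then the other hydrogen, between B7 and C8: what about B7-H7 and H7-C8? At the transition state of the 4-chlorophenyl member, B7-H7 and H7-C8 are about equally far along, and at the transition state of the methoxymethyl member, B7-H7 and H7-C8 are about equally far along. The two breaking bonds of the 4-chlorophenyl member can also be set side by side: B7-H7 is further along than H5-N5 at the transition state of the 4-chlorophenyl member.

Where on the path do these saddle points sit? The transition state is early in both members. Set against each other, the two members are about the same in the mean share of their change in bond order that the four forming and breaking bonds have made, the share of its change in bond order that H5-O6 has made, the share of its change in bond order that H7-C8 has made, the share of its change in bond order that H5-N5 has made, the share of its change in bond order that B7-H7 has made and the synchronicity, all at the transition state.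

Now the end of the step, with the former H7 on C8 and the former H5 on O6. The products are `BNCOC` or `BNc1ccc(Cl)cc1`, each beside `OC1CCC1`. In the calculation, the reaction energy in electronic energy between the separate, relaxed molecules of the two sides at ωB97M-V/def2-TZVP//B3LYP-D3(BJ)/def2-SVP in the gas phase for the methoxymethyl member, -18.4 kcal/mol, is higher than that for the 4-chlorophenyl member, -21.8 kcal/mol.

One last look at the barrier pair: the barrier in electronic energy above the separated molecules at B3LYP-D3(BJ)/def2-SVP in the gas phase for the 4-chlorophenyl member, -0.6 kcal/mol, is lower than that for the methoxymethyl member, 2.9 kcal/mol.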